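`[CH:2]#[N+:5][S-:1].CS[CH:4]=[CH2:8]>>CS[C@H:4]1[CH:2]=[N:5][S:1][CH2:8]1`

`Fc1ccc([C:2]#[N+:5][S-:1])cc1.CS[CH:4]=[CH2:8]>>CS[C@H:4]1[C:2](c2ccc(F)cc2)=[N:5][S:1][CH2:8]1`

Each of the two reactions drawn here, read from left to right, is a 1,3-dipolar cycloaddition of a nitrile sulfide to an alkene.

Same in both: the alkene, methyl vinyl sulfide, and the three-atom chain S1, N5, C2 of the nitrile sulfide. The alkene has a methylthio group on C4, and C8 is its bare methylene end. In the nitrile sulfide, C2 is triple-bonded to N5, N5 carries the formal plus charge, and S1, bonded to N5, carries the formal minus charge. Two new bonds form in each reaction: C2-C4 and S1-C8. As drawn, no bond breaks. C4-C8 drops to a single bond, and C2-N5 is drawn triple on the left and double on the right. Now the one change. In the hydrogen member, C2 bears a hydrogen atom. In the 4-fluorophenyl member, C2 bears a benzene ring, attached through one ring carbon, with fluorine on the ring carbon opposite that attachment. In both members the varied group sits directly on C2, an atom that gains a bond. Each product is a neutral five-membered ring holding one sulfur, one nitrogen and three carbons. The methylthio group stays on C4, and the varied group stays on C2.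

No structure is optimised anew for either level: the geometries are those of B3LYP-D3(BJ)/def2-SVP; at 1.0 kcal/mol or less a gap counts as too close to call; the kind of energy and the medium stay the same throughout: electronic energy, in the gas phase; the two barriers have one kind of zero: the separated molecules.

At B3LYP/def2-SVP the barrier is 13.4 kcal/mol for the hydrogen member and 16.9 kcal/mol for the 4-fluorophenyl member, a gap of 3.5 kcal/mol with the hydrogen member as the lower.

At B3LYP-D3(BJ)/def2-SVP, the hydrogen member has a barrier of 5.9 kcal/mol and the 4-fluorophenyl member one of 5.7 kcal/mol; with 0.2 kcal/mol between the two, the barriers are too close to call.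

The change from B3LYP/def2-SVP to B3LYP-D3(BJ)/def2-SVP moves the hydrogen member's barrier by -7.5 kcal/mol and the 4-fluorophenyl member's by -11.2 kcal/mol: the gap (the 4-fluorophenyl member's barrier less the hydrogen member's) goes from +3.5 kcal/mol to -0.2 kcal/mol and so moves by 3.7 kcal/mol.

Over 522 counted pairs, made of 364 reactions of this class, barriers move by 9.3 kcal/mol in the median, gaps by 0.6 kcal/mol, each taken without its sign; in eight of ten pairs the gap moves by 1.8 kcal/mol at most; where the gap is called at B3LYP/def2-SVP, in 317 pairs, the order holds at B3LYP-D3(BJ)/def2-SVP in 227, turns in 8 and is too close to call in 82; this pair is among those counted.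

If a further pair of this class is in question, the gap at B3LYP-D3(BJ)/def2-SVP is usually found within 1.8 kcal/mol of the gap at B3LYP/def2-SVP; the barriers themselves move at least twice as far: 9.3 kcal/mol in the median against 0.6 kcal/mol; these numbers leave aside how near either level comes to the truth.

For this pair the gap's move is 3.7 kcal/mol: beyond the 1.8 kcal/mol of eight in ten; the order of the two is called at B3LYP/def2-SVP and too close to call at B3LYP-D3(BJ)/def2-SVP.

How often such an estimate holds was counted on some computed cases of the class; for further cases it may hold less often.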